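In `Brc1ccc([CH2:1][OH:5])cc1.C/[CH:8]=[N:3]/C>>Brc1ccc([CH:1]=[O:5])cc1.C[CH2:8][NH:3]C` the bonds to be made are H1-C8 and H5-N3, and the bonds to be broken are H1-C1 and O5-H5. As drawn, from left to right, this step is an uncatalysed transfer of two hydrogens from an alcohol to an imine. The alcohol `[OH:5][CH2:1]c1ccc(Br)cc1` is a benzene ring with two substituents para to each other: a bromine atom and a hydroxymethyl group. Within that group, C1 is joined to the ring, to O5, to H1 and to a further hydrogen that stays in place, while O5 carries H5. The two hydrogens that leave this molecule stand on neighbouring atoms, one on the carbon and one on the oxygen. The imine `C/[CH:8]=[N:3]/C` is an open chain of four heavy atoms, drawn as the E isomer. Its C8 carries a methyl group and one hydrogen, and its N3 carries a methyl group and no hydrogen. The two atoms that receive the hydrogens are the two ends of this double bond: H1 goes to C8, and H5 goes to N3. No bond to the bromine atom, within the ring or to either methyl group changes. New in the aldehyde `[O:5]=[CH:1]c1ccc(Br)cc1` is the carbonyl group: C1-O5 rises to a double bond, and C1 now bears the ring, O5 and one hydrogen. New in the secondary amine `C[CH2:8][NH:3]C` are H1-C8 and H5-N3: C8-N3 drops to a single bond, C8 now bears a methyl group and two hydrogens besides N3, and N3 bears a methyl group and the former H5 besides C8. Geometries from B3LYP-D3(BJ)/def2-SVP; on them electronic energies in the gas phase, barriers from the separated molecules. From B3LYP-D3(BJ)/def2-SVP to ωB97M-V/def2-TZVP this step's barrier goes from 16.1 kcal/mol to 26.5 kcal/mol: by +10.4 kcal/mol. That move has a median of +11.0 kcal/mol in its class (31 steps computed alike) and runs from +10.3 kcal/mol to +12.4 kcal/mol in eight of ten: this step lies inside that span. Add the class's median to a barrier at B3LYP-D3(BJ)/def2-SVP: in eight of ten or more of these steps the sum lay within 1.4 kcal/mol of the barrier at ωB97M-V/def2-TZVP; on a next step of the class allow for as much. This step's own sum, 27.1 kcal/mol, misses its barrier at ωB97M-V/def2-TZVP by 0.6 kcal/mol: within the allowance.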